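My textbook quotes one barrier for a step, so what does "the barrier" actually mean when a calculation offers several numbers for the same saddle point?

Let us start with the bonds, in the step as drawn: `CC1(C)CC(=O)[N-:3][N+:4]1=[CH2:8].C/[CH:2]=[N:6]/C>>CC1(C)CC(=O)[N:3]2[N:4]1[CH2:8][C@@H:2](C)[N:6]2C`. C8-C2 forms and N3-N6 forms. C8-N4 drops to a single bond, and C2-N6 drops to a single bond. As drawn, from left to right, this step is a 1,3-dipolar cycloaddition of an azomethine imine to an imine. This way round is one of two ways in which these two partners could add; calculation alone does not settle which way such partners take in an experiment. The transition state on this path is exo.

Now your question can be split into three smaller ones. How high is this saddle point? Which kind of energy is being quoted? From which starting point does the count begin?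

We need a convention before any number can mean something, and here the level is ωB97M-V/def2-TZVP//B3LYP-D3(BJ)/def2-SVP in the gas phase, energies are told in electronic energy and a barrier is measured from the separated molecules, save where something else is named. The calculation finds a barrier of 27.2 kcal/mol in electronic energy above the separated molecules at ωB97M-V/def2-TZVP//B3LYP-D3(BJ)/def2-SVP in the gas phase. That bare electronic energy is the bottom rung of a ladder, so let us climb it one kind of energy at a time.

Zero-point energy comes next, with a barrier of 28.9 kcal/mol in electronic energy with zero-point energy above the separated molecules at ωB97M-V/def2-TZVP//B3LYP-D3(BJ)/def2-SVP in the gas phase. Enthalpy is the next rung, where the saddle point has a barrier of 28.1 kcal/mol in enthalpy above the separated molecules at ωB97M-V/def2-TZVP//B3LYP-D3(BJ)/def2-SVP in the gas phase. Free energy then brings a barrier of 42.0 kcal/mol in free energy (harmonic, 1 atm) above the separated molecules at ωB97M-V/def2-TZVP//B3LYP-D3(BJ)/def2-SVP in the gas phase. A different treatment of the low modes brings a barrier of 42.5 kcal/mol in free energy (low modes after Grimme, 1 atm) above the separated molecules at ωB97M-V/def2-TZVP//B3LYP-D3(BJ)/def2-SVP in the gas phase.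

One more choice remains. The standard state of a free energy for dissolved molecules is the reference concentration at which every species is counted, in place of a reference pressure. With that change the harmonic treatment shows a barrier of 40.1 kcal/mol in free energy (harmonic, 1 M) above the separated molecules at ωB97M-V/def2-TZVP//B3LYP-D3(BJ)/def2-SVP in the gas phase. The treatment after Grimme shows a barrier of 40.6 kcal/mol in free energy (low modes after Grimme, 1 M) above the separated molecules at ωB97M-V/def2-TZVP//B3LYP-D3(BJ)/def2-SVP in the gas phase.

Now for the starting point. The same saddle point also stands at a barrier of 32.9 kcal/mol in electronic energy above the complex of the two partners at ωB97M-V/def2-TZVP//B3LYP-D3(BJ)/def2-SVP in the gas phase. In free energy, that starting point gives a barrier of 36.4 kcal/mol in free energy (low modes after Grimme, 1 M) above the complex of the two partners at ωB97M-V/def2-TZVP//B3LYP-D3(BJ)/def2-SVP in the gas phase. The two starting points can also be compared directly: counted from the complex of the two partners the barrier in electronic energy at B3LYP-D3(BJ)/def2-SVP in the gas phase is 8.1 kcal/mol higher than counted from the separated molecules. The depth of the complex is no sharp number here: in a double-zeta basis close partners borrow each other's basis functions, and that lowers both the complex and the transition state by a few kcal/mol against the separated molecules.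

Where does the step lead? The step has a reaction energy that comes to -4.7 kcal/mol in electronic energy between the minima at the two ends of the path at ωB97M-V/def2-TZVP//B3LYP-D3(BJ)/def2-SVP in the gas phase. The path shows a reaction energy that comes to -1.4 kcal/mol in electronic energy between the minima at the two ends of the path at B3LYP-D3(BJ)/def2-SVP in the gas phase.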